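Two bonds have to be made in `CC/[CH:7]=[N+:1](/C)[O-:6].COC[CH:9]=[CH2:5]>>CC[C@@H:7]1[N:1](C)[O:6][C@H:9](COC)[CH2:5]1`: C7-C5 forms and O6-C9 forms. C7-N1 drops to a single bond, and C5-C9 drops to a single bond. As drawn, from left to right, this step is a 1,3-dipolar cycloaddition of a nitrone to an alkene. The reacting atoms of the exo transition state form a ring of five atoms. How high is that saddle point, and does it have one height or several? What has to be known before any answer is a choice of energy and of zero. For what comes next, the level is ωB97M-V/def2-TZVP//B3LYP-D3(BJ)/def2-SVP in the gas phase, the energies are given in electronic energy and a barrier is counted from the separated molecules, unless something else is named.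

On that footing the calculation finds a 12.8 kcal/mol barrier in electronic energy above the separated molecules at ωB97M-V/def2-TZVP//B3LYP-D3(BJ)/def2-SVP in the gas phase. Is the bare electronic energy enough? The next term to know is the zero-point energy, and with it the climb comes out as a 14.4 kcal/mol barrier in electronic energy with zero-point energy above the separated molecules at ωB97M-V/def2-TZVP//B3LYP-D3(BJ)/def2-SVP in the gas phase. The enthalpy of activation is the enthalpy difference between the transition state and its starting point, with thermal energy and the pressure-volume term included. Counted that way, the step has a 13.7 kcal/mol barrier in enthalpy above the separated molecules at ωB97M-V/def2-TZVP//B3LYP-D3(BJ)/def2-SVP in the gas phase. At B3LYP-D3(BJ)/def2-SVP in the gas phase, enthalpy in place of electronic energy moves the barrier, counted from the separated molecules, by 0.9 kcal/mol: the two values count as about the same. What about free energy? The harmonic treatment gives a 27.3 kcal/mol barrier in free energy (harmonic, 1 atm) above the separated molecules at ωB97M-V/def2-TZVP//B3LYP-D3(BJ)/def2-SVP in the gas phase. And the low modes? Treated after Grimme, they give a 27.9 kcal/mol barrier in free energy (low modes after Grimme, 1 atm) above the separated molecules at ωB97M-V/def2-TZVP//B3LYP-D3(BJ)/def2-SVP in the gas phase. The standard state is still open. With the other standard state, the harmonic treatment gives a 25.4 kcal/mol barrier in free energy (harmonic, 1 M) above the separated molecules at ωB97M-V/def2-TZVP//B3LYP-D3(BJ)/def2-SVP in the gas phase. The low modes after Grimme, on that same standard state, give a 26.0 kcal/mol barrier in free energy (low modes after Grimme, 1 M) above the separated molecules at ωB97M-V/def2-TZVP//B3LYP-D3(BJ)/def2-SVP in the gas phase.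

From where is each of these counted? The two partners also meet in a complex, the minimum at the reactant end of the path. How far apart do the two zeros lie? Counted from the complex of the two partners the barrier in electronic energy at B3LYP-D3(BJ)/def2-SVP in the gas phase is 6.0 kcal/mol higher than counted from the separated molecules. Keep basis-set superposition in mind: with a double-zeta basis, partners that sit close use each other's basis functions, so the complex and the saddle point both come out a few kcal/mol too low relative to the separated molecules. What remains to ask is the height from that complex in the energies named at the outset. Counted from it, the calculation has a 17.1 kcal/mol barrier in electronic energy above the complex of the two partners at ωB97M-V/def2-TZVP//B3LYP-D3(BJ)/def2-SVP in the gas phase. In free energy with low modes after Grimme, the count from the complex is a 19.9 kcal/mol barrier in free energy (low modes after Grimme, 1 atm) above the complex of the two partners at ωB97M-V/def2-TZVP//B3LYP-D3(BJ)/def2-SVP in the gas phase.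

Where does the step lead, with `CC[C@H]1C[C@@H](COC)ON1C` at the end of the path? The step shows a reaction energy that comes to -28.4 kcal/mol in electronic energy between the minima at the two ends of the path at ωB97M-V/def2-TZVP//B3LYP-D3(BJ)/def2-SVP in the gas phase. It also shows a reaction energy that comes to -23.4 kcal/mol in electronic energy between the minima at the two ends of the path at B3LYP-D3(BJ)/def2-SVP in the gas phase.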